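What the forecaster could see was the two drawn molecules, the product, the list of bonds that change, and the method to be used. What it could not see was any energy, any distance or any bond order from the calculation. Here is the reaction with its labels: `CO[CH:6]=[C:5]=O.C1C[CH:3]=[CH:1]O1>>CO[C@H:6]1[C:5](=O)[C@@H:3]2CCO[C@H:1]12`. To fix the names, partner A is `CO[CH:6]=[C:5]=O`, which bears C5 and C6, and partner B is `[CH:3]1=[CH:1]OCC1`, which bears C1 and C3.

The drawings alone say this. In partner A, C6 carries a methoxy group and is doubly bonded to C5, and C5 is doubly bonded to an oxygen atom. In partner B, a five-membered ring holds one oxygen atom. That oxygen is attached to C1, and C1 is doubly bonded to C3. In the product C6-C1 forms and C5-C3 forms, so a four-membered ring closes, fused to the five-membered ring that was already there. C5 keeps its carbonyl oxygen.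

The forecaster reasoned that C5 would be the electrophilic site of partner A, since it thought that this carbon carries the partial positive charge of the carbonyl system. The forecaster argued that the ring oxygen on C1 should push electron density onto C3, so that C3 would be the nucleophilic end of partner B. The forecaster concluded that the natural opening contact would be C3 onto C5. With the two new bonds playing such different roles, it expected C5-C3 to be the shorter of the two at the transition state, and it expected C6-C1 to be still quite long there. For the barrier, the forecaster thought that the methoxy group would temper the electrophilicity of C5 somewhat, which should push the barrier up a little. Against that, the forecaster judged partner B to be a strong nucleophile and C6 to be unhindered. It also expected an entropic cost for packing the two molecules into a compact arrangement, counted from their weakly bound complex. With one bond largely made and the other only beginning, the forecaster expected a transition state about midway along the overall coordinate, and its call was central.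

Now to the saddle point itself, beginning with the geometry. For the bond between the carbonyl carbon and partner B, the optimised structure has a C5-C3 distance of 1.99 Å at the transition state. On that distance, the forecast of 1.85 Å for C5-C3 was 0.14 Å too short, which counts as a hit. The other closing contact of the ring appears with a C6-C1 distance of 2.85 Å. The forecast of 2.75 Å for C6-C1 was 0.10 Å too short, which counts as a hit. At the far end the same two contacts settle at a C5-C3 distance of 1.54 Å at the product end of the path and a C6-C1 distance of 1.58 Å.

Distances tell only part of how far the bonding has come, and a word on definitions is needed here: by bond order is meant the Wiberg bond order in the IAO basis, by charge the IAO charge, at B3LYP-D3(BJ)/def2-SVP. By that count, C5-C3 has covered 42% of the way to its product bond order at the transition state, and C6-C1 has covered 9% of the way to its product bond order. The two double bonds that give way show a bond order of 1.52 for C6-C5 and a bond order of 1.42 for C3-C1. As for electron flow between the two molecules, partner A has taken up 0.27 e of charge at the transition state. For the pair of new bonds as a whole, the two forming bonds have made 26% of their change in bond order on average at the transition state. Where the saddle point lies along the way: the blind forecast that the transition state would be central does not hold: this is an early transition state.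

What remains is the energy, and the convention comes before any value: the level is ωB97X-D/def2-SVP//B3LYP-D3(BJ)/def2-SVP in the gas phase and the energies are given in free energy (harmonic, 1 M), unless something else is named; a barrier is counted from the complex of the two partners. The thermodynamic side of the ring closure is a reaction energy in free energy (harmonic, 1 M) between the minima at the two ends of the path at ωB97X-D/def2-SVP//B3LYP-D3(BJ)/def2-SVP in the gas phase that comes to -27.6 kcal/mol. The climb was also evaluated with other functionals on the same geometries; one of them yields a barrier in free energy (harmonic, 1 M) above the complex of the two partners at ωB97M-V/def2-TZVP//B3LYP-D3(BJ)/def2-SVP in the gas phase that comes to 16.9 kcal/mol. Under the convention named above, the climb to the saddle point is a barrier in free energy (harmonic, 1 M) above the complex of the two partners at ωB97X-D/def2-SVP//B3LYP-D3(BJ)/def2-SVP in the gas phase that comes to 15.6 kcal/mol. Set beside it, the blind forecast of 20.0 kcal/mol for the barrier in free energy (harmonic, 1 M) above the complex of the two partners at ωB97X-D/def2-SVP//B3LYP-D3(BJ)/def2-SVP in the gas phase was 4.4 kcal/mol too high.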